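Given `C[C:8](C)(O[C:3](N)=[O:1])[C:2](=O)O>>C[C:8]1(C)O[C:3]1(N)[O:1][C:2](=O)O`, where C8-C3 and C2-O1 have to be made and C8-C2 has to be broken, what barrier does this step have in two calculations on one set of geometries, and what allowance does a next step of its class need? In this step a carbon-carbon bond forms, a carbon-oxygen bond forms, a carbon-carbon bond breaks and a carbon-oxygen double bond becomes a single bond; the steps of its class, steps that start from one molecule, taken from two public data sets and computed anew, all share this pattern of bonds between the same elements. For the class it counts which bonds change and which of them share an atom, nothing else in the molecule; no member has more than 10 non-hydrogen atoms. The reactant is one molecule built on C8, a carbon with no hydrogen: it bears two methyl groups, the carboxyl carbon C2 and an oxygen atom that bridges to C3. C3 is the carbon of a carbamate group, with an amino group, that bridging oxygen and its carbonyl oxygen O1. C2 carries a carbonyl oxygen and a hydroxyl group. Along the chain, C8 and C3 stand one oxygen apart, and C2 and O1 stand at its two ends. C8-C2 is the one bond that breaks, which takes the carboxyl carbon off C8, and C8-C3 replaces it on that carbon. C2-O1 is the new bond at the other end, and C3-O1 drops to a single bond. At the saddle point the reacting atoms C8, C3, O1 and C2 form a ring of four atoms. New in the product is a three-membered oxirane ring of C8, C3 and the bridging oxygen. C8 now bears that ring oxygen, C3 and its two methyl groups; C3 bears the ring oxygen, C8, the amino group and O1; O1 links C3 to C2, and C2 is now the carbon of a monoester of carbonic acid. On geometries from B3LYP-D3(BJ)/def2-SVP throughout: electronic energies in the gas phase, with barriers from the minimum at the reactant end of the path. +0.4 kcal/mol: by so much this step's barrier moves from M06-2X/def2-TZVP, 90.6 kcal/mol, to ωB97M-V/def2-TZVP, 91.0 kcal/mol. Eight of ten of the 119 steps of its class computed alike show a move between -1.3 kcal/mol and +2.0 kcal/mol, with a median of +0.6 kcal/mol: this step lies inside that span. A median move of +0.6 kcal/mol is less than the scatter around it: the allowance counts for more than the median; take the barrier at M06-2X/def2-TZVP of a next step computed alike and add the median of its class; the barrier at ωB97M-V/def2-TZVP should lie within 1.9 kcal/mol of that: in the class itself that held for eight of ten or more of the steps. If nothing is added, this step's barrier at M06-2X/def2-TZVP is 0.4 kcal/mol off the one at ωB97M-V/def2-TZVP; with the median added the sum reads 91.2 kcal/mol and misses by 0.2 kcal/mol: within the allowance. This step is one of the 119 steps counted.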